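Start at the reactant end of the path, where the ring is still whole. The step as drawn is `CO[C:8]1=[CH:9][C:3](=O)[C@@H:4]1C(F)(F)F>>CO/[C:8]([CH:9]=[C:3]=O)=[CH:4]/C(F)(F)F`. The step drawn here, read from left to right, is an electrocyclic ring opening of a cyclobutenone to a vinylketene.

Read the left side the way you read any starting material. The reactant is a four-membered ring holding a ketone and one double bond. C3 carries the carbonyl oxygen and is joined to C9 and C4. C4 is the stereocentre, with the trifluoromethyl group and one hydrogen on it. C8 carries the methoxy group and is double-bonded to C9, which has one hydrogen.

On the right side the ring is gone. An open chain runs from the carbonyl oxygen through C3 and C9 to C8, and on to C4 with its trifluoromethyl group. The methoxy group is still on C8. All the atoms of the reactant are still there, so nothing leaves and nothing comes in.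

Now the bonds. C3-C4 breaks, so the ring opens. C9-C8 drops to a single bond. C3-C9 rises to a double bond, and C8-C4 rises to a double bond too. The new chain therefore has a ketene at one end and a carbon-carbon double bond at the other.

A chemist planning to use this step has a few plain questions. How high is the barrier to opening this ring? Where on the path does the transition state lie? Does the path stop anywhere on the way? And how does the product end stand in energy against the reactant end?

Two ground rules come next: what follows is electronic energy at B3LYP-D3(BJ)/def2-SVP in the gas phase wherever nothing else is named, with each barrier counted from the minimum at the reactant end of the path. Also, bond orders are Wiberg bond orders in the IAO basis.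

The bond to watch is C3-C4, the one that breaks. 26% into the stretch of the path in which the bonds change, the electronic energy at B3LYP-D3(BJ)/def2-SVP in the gas phase stands at 15.4 kcal/mol above the minimum at the reactant end of the path; C3-C4 is 1.86 Å long (bond order 0.68).

Next comes the top of the climb, the figure that a chemist planning this step looks for. The ring opening has a barrier in electronic energy above the minimum at the reactant end of the path at B3LYP-D3(BJ)/def2-SVP in the gas phase that comes to 23.8 kcal/mol. Beside it stands a barrier in electronic energy above the minimum at the reactant end of the path at ωB97M-V/def2-TZVP//B3LYP-D3(BJ)/def2-SVP in the gas phase that comes to 26.2 kcal/mol.

And where is that top? The transition state lies at 61% of the stretch of the path in which the bonds change, and judged by how far the bond changes have come, the transition state is late. As for stops along the way, the path runs in one stage.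

Past the top, look again at the energy and at the breaking bond C3-C4. 73% into the stretch of the path in which the bonds change, the electronic energy at B3LYP-D3(BJ)/def2-SVP in the gas phase stands at 22.7 kcal/mol above the minimum at the reactant end of the path; C3-C4 is 2.36 Å long (bond order 0.22). At 73% of that stretch the path is not yet at its end: the energy there lies 16.3 kcal/mol above the minimum at the product end of the path. The ring opening comes with a 6.4 kcal/mol reaction energy in electronic energy between the minima at the two ends of the path at B3LYP-D3(BJ)/def2-SVP in the gas phase.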